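`C[C@@H:1](c1ncco1)[OH:5].C1CC1[N:3]=[CH2:9]`

Let us begin with what is on the board. The carbon C1 of the alcohol carries a methyl group, the oxygen O5 with its hydrogen H5, the hydrogen H1 and a ring. That ring has five members, with one oxygen and one nitrogen among them. The partner has a methylene end, C9, double-bonded to N3, and N3 carries a cyclopropyl group. We write the step across the board as drawn: `C[C@@H:1](c1ncco1)[OH:5].C1CC1[N:3]=[CH2:9]>>C[C:1](c1ncco1)=[O:5].C1CC1[NH:3][CH3:9]`.

Reading over the arrow, H1 leaves C1 and ends on C9, while H5 leaves O5 and ends on N3. Two bonds form, H1-C9 and H5-N3, and two break, H1-C1 and O5-H5. C1-O5 rises to a double bond, and C9-N3 drops to a single bond. The alcohol becomes the ketone `CC(=O)c1ncco1`, and the imine becomes the amine `CNC1CC1`.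

The step drawn here, read from left to right, is an uncatalysed transfer of two hydrogens from an alcohol to an imine.

So what do we write beside the saddle point of this step? How high is it, and high above what? Two molecules have to meet here, so do we count from the separated molecules or from the complex they form? And if we keep the structures and change the level, what becomes of the number?

At the top of the board goes the setting, unless another is named: electronic energy, ωB97M-V/def2-TZVP//B3LYP-D3(BJ)/def2-SVP, the gas phase, with a barrier measured from the separated molecules. The saddle point of our step comes with a barrier of 31.0 kcal/mol above the separated molecules, in electronic energy at ωB97M-V/def2-TZVP//B3LYP-D3(BJ)/def2-SVP in the gas phase.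

Now we move the zero. The two partners meet in a complex, and that minimum at the reactant end of the path is a starting point of its own. Counting from there, the calculation has a barrier of 38.0 kcal/mol above the complex of the two partners, in electronic energy at ωB97M-V/def2-TZVP//B3LYP-D3(BJ)/def2-SVP in the gas phase.

How do the two zeros compare on the level of the geometry itself? Counted from the complex of the two partners the barrier in electronic energy at B3LYP-D3(BJ)/def2-SVP in the gas phase is 11.8 kcal/mol higher than counted from the separated molecules. The depth of the complex is no sharp number here: in a double-zeta basis close partners borrow each other's basis functions, and that lowers both the complex and the transition state by a few kcal/mol against the separated molecules.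

Now we hold the structures still and turn to the level alone. Level after level on the same structures (the saddle point and the minima on both sides, from B3LYP-D3(BJ)/def2-SVP), the barrier in electronic energy above the separated molecules in the gas phase reads 19.1 kcal/mol at B3LYP-D3(BJ)/def2-SVP, 27.8 kcal/mol at B3LYP/6-31G(d), 25.0 kcal/mol at B3LYP-D3(BJ)/def2-TZVP, 28.6 kcal/mol at ωB97X-D/def2-TZVP and 31.0 kcal/mol at ωB97M-V/def2-TZVP.

We can take these entries one at a time against the level of the geometry. We start with the entry that has no dispersion term in its name: with B3LYP-D3(BJ)/def2-SVP as the reference, B3LYP/6-31G(d)//B3LYP-D3(BJ)/def2-SVP gives a barrier, counted from the separated molecules, that is 8.7 kcal/mol higher, in electronic energy in the gas phase. Next on the board, with B3LYP-D3(BJ)/def2-SVP as the reference, B3LYP-D3(BJ)/def2-TZVP//B3LYP-D3(BJ)/def2-SVP gives a barrier, counted from the separated molecules, that is 5.9 kcal/mol higher, in electronic energy in the gas phase. Then comes one further functional, and with B3LYP-D3(BJ)/def2-SVP as the reference, ωB97X-D/def2-TZVP//B3LYP-D3(BJ)/def2-SVP gives a barrier, counted from the separated molecules, that is 9.5 kcal/mol higher, in electronic energy in the gas phase.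

Where does the step lead, once both hydrogens have crossed?

The step has a reaction energy of -4.2 kcal/mol between the minima at the two ends of the path, in electronic energy at ωB97M-V/def2-TZVP//B3LYP-D3(BJ)/def2-SVP in the gas phase.

The same step shows a reaction energy of -4.9 kcal/mol between the minima at the two ends of the path, in electronic energy at B3LYP-D3(BJ)/def2-SVP in the gas phase.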